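Notes on one step, kept for later. The forecaster could see the structures, the bonds that change, the level, the medium and what was being asked. It could see no number of the calculation.

The step as drawn, with labels on the reacting atoms: `C/[N:6]=[C:7](C)/[CH:9]=[C:1](/F)[CH3:3]>>C[NH:6]/[C:7](C)=[CH:9]\[C:1](F)=[CH2:3]`. As drawn, from left to right, this step is a [1,5] sigmatropic shift of hydrogen from a methyl group, cis to the imine carbon and facing the lone pair of nitrogen, to the nitrogen of a 1-azadiene, giving a dienamine.

Read the reactant from the carbon end. C3 is a methyl carbon on C1, and H3 is one of its hydrogens. C1 also bears the fluorine and is double-bonded to C9. C9 carries one hydrogen and is joined to C7. C7 bears a methyl group and is double-bonded to N6, and N6 carries the other methyl group. Read the product the same way: N6 now carries the former H3, C7 is double-bonded to C9, and C1 is double-bonded to C3, which is now a methylene end. So H3-C3 breaks and H3-N6 forms. C3-C1 rises to a double bond, C1-C9 drops to a single bond, C9-C7 rises to a double bond and C7-N6 drops to a single bond.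

Start with the height of the barrier. The forecaster thought the all-carbon version of this shift demanding. It reasoned that nitrogen at the receiving end should help. The forecaster argued that the lone pair and the electronegativity of N6 would make it a better acceptor of hydrogen, and that they would stabilise the partly transferred atom. The forecaster assumed that the methyl group on C7 and the fluorine on C1 would act as spectators. It reasoned that the fluorine would slightly weaken the carbon-hydrogen bonds of the methyl group but would also disfavour the new double bond, and that the two effects would roughly cancel. From these steps the forecaster inferred a figure for the barrier.

For the geometry, the forecaster expected H3 to be shared nearly symmetrically between C3 and N6. It reasoned that H3-C3 would be stretched and that H3-N6 should be the shorter of the two, since the nitrogen-hydrogen bond of the product would be shorter than a carbon-hydrogen bond. The forecaster judged the product roughly comparable in stability to the reactant, and it concluded that the transition state should be central.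

Now the calculation, height of the barrier to begin with. Unless something else is named, an energy here is an electronic energy at B3LYP-D3(BJ)/def2-TZVP on geometries from B3LYP-D3(BJ)/def2-SVP in the gas phase and a barrier is counted from the minimum at the reactant end of the path. The calculation gives a 23.8 kcal/mol barrier in electronic energy above the minimum at the reactant end of the path at B3LYP-D3(BJ)/def2-TZVP//B3LYP-D3(BJ)/def2-SVP in the gas phase. The blind forecast of 33.0 kcal/mol for the barrier in electronic energy above the minimum at the reactant end of the path at B3LYP-D3(BJ)/def2-TZVP//B3LYP-D3(BJ)/def2-SVP in the gas phase was 9.2 kcal/mol too high. The step as drawn has a reaction energy that comes to 1.5 kcal/mol in electronic energy between the minima at the two ends of the path at B3LYP-D3(BJ)/def2-TZVP//B3LYP-D3(BJ)/def2-SVP in the gas phase.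

On to the carbon side. The reactant has an H3-C3 distance of 1.10 Å at the reactant end of the path. The optimised structure has an H3-C3 distance of 1.40 Å at the transition state. The forecast of 1.40 Å for H3-C3 was exactly right, which counts as a hit.

On the nitrogen side the computed geometry has an H3-N6 distance of 1.32 Å. The forecast of 1.35 Å for H3-N6 was 0.03 Å too long, which counts as a hit. The product end of the path has an H3-N6 distance of 1.02 Å at the product end of the path.

Bond orders next. Charges are IAO charges and bond orders are Wiberg bond orders in the IAO basis, at B3LYP-D3(BJ)/def2-SVP. The two bonds to H3 carry a bond order of 0.44 for H3-C3 at the transition state and a bond order of 0.44 for H3-N6. The chain has a bond order of 1.30 for C3-C1 and a bond order of 1.28 for C9-C7. Its other two bonds have a bond order of 1.45 for C1-C9 and a bond order of 1.53 for C7-N6.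

Among the charges stand 0.18 e on H3 at the reactant end of the path and 0.22 e on H3 at the transition state. The carbon end has -0.43 e on C3 at the reactant end of the path and -0.51 e on C3 at the transition state. The nitrogen end has -0.31 e on N6 at the reactant end of the path and -0.28 e on N6 at the transition state.

How far have the two bonds to H3 come? H3-C3 has covered 52% of the way to its product bond order, and H3-N6 has covered 49% of the way to its product bond order. On average the two forming and breaking bonds stand at 51% of their change in bond order. Along the path the bonds change in one stage. The blind forecast that the transition state would be central holds: the saddle point is central.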